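`COC[c:2]1c[c:9]([O:8][CH2:3][CH:7]=[CH2:10])[cH:11][cH:1][cH:4]1`

Two bonds carry this rearrangement: C11-C10 forms and O8-C3 breaks. The starting ether is `COC[c:2]1c[c:9]([O:8][CH2:3][CH:7]=[CH2:10])[cH:11][cH:1][cH:4]1`, and what comes out is the ketone `COC[C:2]1=C[C:9](=[O:8])[C@@H:11]([CH2:10][CH:7]=[CH2:3])[CH:1]=[CH:4]1`.

What else has to shift? Read off the drawings. O8 is attached to the ring carbon C9 and to the methylene carbon C3. C3 is joined to C7, and C7 carries a double bond to the terminal carbon C10. In the drawn product, C9-O8 rises to a double bond. C3-C7 rises to a double bond. C7-C10 drops to a single bond. The allyl group has thus been turned end for end: it hangs on the ring by C10, and C3 is now the free terminus. C11, next to C9 in the six-membered carbon ring, has become a carbon with four single bonds, and the remaining double bonds of that ring are drawn in new places. The methoxymethyl group on C2 is the same in both drawings.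

Which atoms close up at the saddle point? C11, C9, O8, C3, C7 and C10 make a ring of six there, in the chair shape. The bonds among C1, C4 and C2 lie outside that ring.

Three questions are open. Do the two main bonds change side by side or one after the other? Where on the path does the transition state lie? How high is the barrier?

Two conventions are needed for what comes next. On the one hand, bond orders are Wiberg bond orders in the IAO basis. On the other, energies are given in electronic energy at B3LYP-D3(BJ)/def2-SVP in the gas phase, unless something else is named, and a barrier is counted from the minimum at the reactant end of the path.

Where do the allyl terminus and the ring carbon stand near the start, and how much of the ether bond is still there? In the calculation, at 3% of the stretch of the path in which the bonds change the electronic energy at B3LYP-D3(BJ)/def2-SVP in the gas phase is 12.7 kcal/mol above the minimum at the reactant end of the path, with C11-C10 at 2.62 Å (bond order 0.04), O8-C3 at 1.49 Å (0.88).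

Where is the top? According to the computed path, the transition state lies at 54% of the stretch of the path in which the bonds change. The structure at this spot deserves a look at both distances side by side: at 54% of the stretch of the path in which the bonds change the electronic energy at B3LYP-D3(BJ)/def2-SVP in the gas phase is 33.7 kcal/mol above the minimum at the reactant end of the path, with C11-C10 at 2.21 Å (bond order 0.37), O8-C3 at 2.12 Å (0.30).

How high is that? The climb comes out as a 33.7 kcal/mol barrier in electronic energy above the minimum at the reactant end of the path at B3LYP-D3(BJ)/def2-SVP in the gas phase. A single-point energy on the same geometry yields a 39.3 kcal/mol barrier in electronic energy above the minimum at the reactant end of the path at ωB97M-V/def2-TZVP//B3LYP-D3(BJ)/def2-SVP in the gas phase.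

What is left of the ether bond beyond the top, and how close has C10 come to C11? On the product side, at 77% of the stretch of the path in which the bonds change the electronic energy at B3LYP-D3(BJ)/def2-SVP in the gas phase is 28.4 kcal/mol above the minimum at the reactant end of the path, with C11-C10 at 1.92 Å (bond order 0.67), O8-C3 at 2.34 Å (0.11).

That leaves the matter of sequence, which the bond orders followed from end to end settle: along the path O8-C3 changes before C11-C10.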